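`N#C[C:3]1=[C:9](c2cccnc2)[O:2][C:5](=[O:8])[C:6]1=[O:7]>>N#C[C:3]([C:9](c1cccnc1)=[O:2])=[C:6]=[O:7].[C-:5]#[O+:8]`

`CCC[C:9]1=[C:3](C#N)[C:6](=[O:7])[C:5](=[O:8])[O:2]1>>CCC[C:9]([C:3](C#N)=[C:6]=[O:7])=[O:2].[C-:5]#[O+:8]`

The two reactions drawn here belong to one class: read from left to right, each is a loss of carbon monoxide from a furan-2,3-dione to an alpha-oxoketene.

Both reactions start from the same five-membered ring, built from O2, C5, C6, C3 and C9, and both strip the same fragment out of it. In that ring C5 carries the carbonyl oxygen O8, C6 carries the carbonyl oxygen O7, C3 carries a cyano group, and C3 and C9 share the ring's double bond. Two bonds break, O2-C5 and C5-C6, and no new bond forms between separate atoms. C5 is cut out of the ring with O8 attached, C5-O8 rises to a triple bond, and that pair is the carbon monoxide on the right of each scheme. The ring is now open. O2-C9 rises to a double bond, and C9 becomes a ketone carbon. C3-C9 drops to a single bond. C6-C3 rises to a double bond, and C3, C6 and O7 make up the ketene unit.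

The one group that changes sits on C9. The 3-pyridyl member has a six-membered ring holding one nitrogen there, and the propyl member has an open chain of three carbons. C9 is bonded to O2, one end of a breaking bond, and the group therefore sits next to a reacting atom. The organic product of each member is an open-chain ketene with the cyano group on C3 and the changed group on the ketone carbon C9.

Both levels use one set of geometries, optimised at B3LYP-D3(BJ)/def2-SVP; gaps of 1.0 kcal/mol or less are left uncalled; both members' barriers are counted from the reactant at its lowest located minimum; all barriers here are electronic energies in the gas phase.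

The 3-pyridyl member comes to a barrier of 29.8 kcal/mol at M06-2X/def2-TZVP, the propyl member to one of 27.7 kcal/mol: the two lie 2.1 kcal/mol apart, and the propyl member has the lower barrier.

At ωB97M-V/def2-TZVP the calculation gives 28.5 kcal/mol for the 3-pyridyl member and 27.0 kcal/mol for the propyl member: the propyl member has the lower barrier, by 1.5 kcal/mol.

With the change of level the 3-pyridyl member's barrier moves by -1.3 kcal/mol and the propyl member's by -0.7 kcal/mol; taken as the propyl member's barrier less the 3-pyridyl member's, the gap is -2.1 kcal/mol at M06-2X/def2-TZVP and -1.5 kcal/mol at ωB97M-V/def2-TZVP, a move of 0.6 kcal/mol.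

Over 391 counted pairs, made of 284 reactions of this class, the median size of a barrier's move is 1.2 kcal/mol, that of a gap's move 0.2 kcal/mol; 0.6 kcal/mol or less is the move of eight gaps in ten; taken over the 226 pairs whose gap is called at M06-2X/def2-TZVP: the same order at ωB97M-V/def2-TZVP in 213, the other order in none, too close to call in 13; this pair is among those counted.

If a further pair of this class is in question, the gap at M06-2X/def2-TZVP carries over to ωB97M-V/def2-TZVP as it is, within 0.6 kcal/mol in eight cases of ten; against a gap's 0.2 kcal/mol, a barrier's own median move is 1.2 kcal/mol: twice as much or more; how true either level is lies outside these numbers.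

Worked on this pair: a move of 0.6 kcal/mol, within the allowance of 0.6 kcal/mol; the propyl member has the lower barrier at M06-2X/def2-TZVP and at ωB97M-V/def2-TZVP alike: the order holds.

How often such an estimate holds was counted on some computed cases of the class; for further cases it may hold less often.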